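The structures come first: `CS[C:8](=[S:6])[O:4][CH2:5]/[CH:9]=[CH:7]/c1ccoc1>>CS[C:8]([S:6][C@H:7](c1ccoc1)[CH:9]=[CH2:5])=[O:4]`. On the left, C8 carries a methylthio group, the thione sulfur S6 and the oxygen O4. O4 is joined to the methylene carbon C5, C5 to C9, and C9 is double-bonded to C7, which bears a furan ring. On the right, S6 is attached to C7, which keeps the furan ring, and C5 has become the end of a vinyl group. One bond forms, S6-C7, and one breaks, O4-C5. Meanwhile C8-O4 rises to a double bond, S6-C8 drops to a single bond, C5-C9 rises to a double bond, and C9-C7 drops to a single bond.

As drawn, from left to right, this step is a [3,3] rearrangement of an O-allylic thiono compound to the S-allylic thiolo compound, drawn as one step.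

A drawing of the two ends leaves the path open. Does anything lie between them? Which of the two bonds moves first? How much does it cost?

Start with the path itself: the path has a single stage. At the saddle point, S6, C8, O4, C5, C9 and C7 form a ring in a boat shape. What are the distances there? The optimised structure has 2.75 Å for S6-C7 and 2.07 Å for O4-C5 at the transition state. For comparison, the end points of these two bonds are O4-C5 measuring 1.45 Å at the reactant end of the path and S6-C7 measuring 1.88 Å at the product end of the path.

Distances alone leave the progress of each bond unmeasured. Here, by bond order is meant the Wiberg bond order in the IAO basis, by charge the IAO charge. O4-C5 has covered 67% of the way to its product bond order at the transition state, while S6-C7 has covered 25% of the way to its product bond order. As for the sequence, along the path O4-C5 changes before S6-C7. Where does the saddle point lie between the two ends? The two forming and breaking bonds have made 46% of their change in bond order on average at the transition state, and the saddle point is central.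

What of the carbon-oxygen and carbon-sulfur bonds at C8? The same structure has C8-O4 with a bond order of 1.49 at the transition state and S6-C8 with a bond order of 1.35. Does the oxygen take up charge as its bond to C5 stretches? The calculation shows a charge of -0.30 e on O4 at the reactant end of the path and a charge of -0.41 e on O4 at the transition state.

Which motion carries the molecule across the saddle point? The structure has a single imaginary frequency of 259i cm-1, and O4-C5 makes up 81% of the stretching of the two forming and breaking bonds in the imaginary mode.

Now the cost. What follows is electronic energy at B3LYP-D3(BJ)/def2-SVP in the gas phase, with each barrier counted from the reactant at its lowest located minimum, wherever nothing else is named. How firmly can one height be trusted across methods? The barrier in electronic energy above the reactant at its lowest located minimum in the gas phase, always with the saddle point and the minima on both sides as optimised at B3LYP-D3(BJ)/def2-SVP, comes to 23.8 kcal/mol at B3LYP-D3(BJ)/def2-SVP, 30.0 kcal/mol at M06-2X/6-311+G(d,p), 28.1 kcal/mol at PBE0-D3(BJ)/def2-SVP and 26.8 kcal/mol at PBE0-D3(BJ)/def2-TZVP. And the surrounding medium? The barrier, counted from the reactant at its lowest located minimum, falls by 3.4 kcal/mol on the way from the gas phase into a conductor-like polarizable continuum model of acetonitrile, at B3LYP-D3(BJ)/def2-SVP, in electronic energy.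

Where does the step end? The calculation places the product at a reaction energy of -6.5 kcal/mol in electronic energy between the reactant and the product, each at its lowest located minimum at B3LYP-D3(BJ)/def2-SVP in the gas phase.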